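A: The drawn reaction is `c1(OC[C:3]#[CH:6])c(Cl)cc(c(N2C(=O)CN(CC2=O)C)c1)F.c1cc(ccc1[N:9]=[N+:2]=[N-:4])OC>>N1(c2cc(OC[c:3]3[n:4][n:2][n:9]([cH:6]3)-c3ccc(cc3)OC)c(Cl)cc2F)C(CN(CC1=O)C)=O`. In the substrate, an ether oxygen on the benzene ring carries a methylene group. That methylene is bonded to C3, and C3 is triple-bonded to C6, which bears the hydrogen. The same benzene ring also bears chlorine, fluorine and a six-membered ring with two carbonyl groups.

B: And the anisyl azide?

A: Its N9 sits on the methoxy-substituted benzene ring, N2 is the central nitrogen, and N4 is the terminal one.

B: Which atoms have to meet?

A: C6 has to bond to N9, and C3 to N4. Two bonds form, and a five-membered ring closes in the product. As drawn, the step is a cycloaddition of an azide to a terminal alkyne that gives the 1,4-triazole.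

B: What would somebody reason from the drawing?

A: The forecaster was given the drawings, the changing bonds, the method and the questions, but no number. The forecaster judged the alkyne to be unactivated. It thought the propargylic oxygen would lower the barrier only slightly. The forecaster reasoned that the methoxyaryl group would give the azide no real advantage. The forecaster thought that bending both partners would carry the main cost. The forecaster expected contacts between the two large partners to be partly lost at the compact transition state, so the barrier should sit slightly higher.

B: And the two new bonds at the transition state?

A: The forecaster expected C6-N9 to be the shorter contact because the open terminal carbon C6 would let it close further. The forecaster expected the chain on C3 to hold C3-N4 back and leave it the longer contact.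

B: Now the calculation. What stands behind its numbers?

A: The origin of the structures and energies is OrbMol v2 (a neural network potential). The potential was built to copy ωB97M-V/def2-TZVPD. A small network taught on similar steps at the potential's target DFT level corrected both geometries and energies. Barriers count from the complex of both partners, in gas-phase electronic energy.

B: How high is the climb?

A: The reactants face a barrier of 27.5 kcal/mol. The blind guess of 22.0 kcal/mol for the barrier proved 5.5 kcal/mol too low. Just one starting conformer and arrangement of the partners was followed.

B: What about the energy of the whole step?

A: The step has a -66.5 kcal/mol reaction energy, between the minima at either end. The new ring in the product shows C6-N9 measuring 1.35 Å at the product end of the path and a C3-N4 distance of 1.36 Å in the path's last minimum.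

B: How far have the bonds changed at the saddle point?

A: GFN2-xTB provided charges and Wiberg bond orders. The two new bonds show a bond order of 0.24 for C6-N9 at the saddle and a bond order of 0.24 for C3-N4. Within the partners stand a bond order of 2.60 for C6-C3 and a bond order of 2.09 for N2-N4.

B: What are the actual distances there?

A: The optimised structure shows a C6-N9 distance of 2.13 Å at the saddle. The forecast of 2.08 Å for C6-N9 proved 0.05 Å too short.

B: And the other new bond?

A: The same structure has C3-N4 of length 2.17 Å in the transition state. The forecast of 2.25 Å for C3-N4 turned out 0.08 Å too long.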